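Bonds to keep straight in `[CH:2]#[N+:7][O-:5].c1coc([CH:8]=[O:3])n1>>c1coc([C@H:8]2[O:5][N:7]=[CH:2][O:3]2)n1`: C2-O3 and O5-C8 form, C2-N7 drops to a double bond, O3-C8 drops to a single bond, and nothing breaks outright as drawn. As drawn, from left to right, this step is a 1,3-dipolar cycloaddition of a nitrile oxide to a carbonyl group. The nitrile oxide `[CH:2]#[N+:7][O-:5]` is a short chain of three heavy atoms: C2, N7, O5. C2 carries one hydrogen and a triple bond to N7, N7 has a formal plus and a single bond to O5, and O5 has a formal minus. There is no substituent beyond that hydrogen. The other partner, `[O:3]=[CH:8]c1ncco1`, is an aldehyde. C8 carries one hydrogen, the double bond to O3, and a carbon of an oxazole ring. That ring has five atoms, and the carbon joined to C8 stands between the ring oxygen and the ring nitrogen. None of the ring's bonds is among the bonds that change. Note the pairing as drawn: the carbon end of the nitrile oxide, C2, goes to the carbonyl oxygen O3, and its oxygen end, O5, goes to the carbonyl carbon C8. Each new bond therefore joins a carbon to an oxygen. At the saddle point the reacting atoms form a ring of five atoms. The product `[CH:2]1=[N:7][O:5][C@H:8](c2ncco2)[O:3]1` has a new ring of five atoms, closed through C2-O3 and O5-C8, with C2-N7 as its one double bond. C2 now bears a hydrogen, O3 and N7. C8 bears a hydrogen, O3, O5 and the oxazole ring, and it is a stereocentre, drawn as a single configuration. The formal charges on N7 and O5 are gone. On geometries from B3LYP-D3(BJ)/def2-SVP throughout: electronic energies in the gas phase, with barriers from the separated molecules. This step's barrier is 12.4 kcal/mol at B3LYP-D3(BJ)/def2-SVP and 14.6 kcal/mol at B3LYP-D3(BJ)/def2-TZVP: it moves by +2.2 kcal/mol. Over 47 steps of the class, computed alike, that change has a median of +2.7 kcal/mol; its middle eight tenths run from +1.5 kcal/mol to +3.6 kcal/mol: this step lies inside that span. For a next step of this class computed alike: add the class's median to the barrier at B3LYP-D3(BJ)/def2-SVP and allow for 1.2 kcal/mol: in eight of ten or more of these steps the sum lay that near the barrier at B3LYP-D3(BJ)/def2-TZVP. This step's own sum, 15.1 kcal/mol, misses its barrier at B3LYP-D3(BJ)/def2-TZVP by 0.5 kcal/mol: within the allowance; with nothing added the two barriers lie 2.2 kcal/mol apart; this step is one of the 47 steps counted.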